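`N#CC[N:9]=[N+:1]=[N-:3].N#C[C:6](C#N)=[CH2:2]>>N#CC[N:9]1[N:1]=[N:3][C:6](C#N)(C#N)[CH2:2]1`

`CSc1ccc([N:9]=[N+:1]=[N-:3])cc1.N#C[C:6](C#N)=[CH2:2]>>CSc1ccc([N:9]2[N:1]=[N:3][C:6](C#N)(C#N)[CH2:2]2)cc1`

The two reactions shown share their class: either one, taken from left to right as drawn, is a 1,3-dipolar cycloaddition of an azide to an alkene.

Both the cyanomethyl member and the 4-(methylthio)phenyl member take the same alkene, and in both the same five labelled atoms carry the bonds that change. On the left-hand side of each reaction stand two separate molecules: an azide, with the chain N9, N1, N3, and the alkene, whose methylene end is C2 and whose other end, C6, bears two cyano groups. The azide chain carries formal charges, plus on N1 and minus on N3. On the right-hand side stands one molecule, a five-membered ring closed through N9, N1, N3, C6 and C2, with no formal charges. The right-hand side has two bonds that the left-hand side has not: N9-C2 forms, joining the substituted end of the azide to the methylene end of the alkene, and N3-C6 forms, joining the terminal nitrogen to the carbon with the cyano groups. As drawn, C2-C6 drops to a single bond, and N9-N1 drops to a single bond. No link between two atoms is gone.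

The one group that is changed is the group on N9. In the cyanomethyl member it is a methylene carbon bearing a cyano group; in the 4-(methylthio)phenyl member it is a benzene ring joined to N9 through one ring carbon, with the methylthio group on the ring carbon opposite. On each side of each reaction the group sits directly on N9, an atom whose bonds change: on the left at the end of the azide chain, on the right on the ring nitrogen bonded to C2 and N1.

The same structures, those optimised at B3LYP-D3(BJ)/def2-SVP, are used at both levels; a reaction energy is, for both members, the difference between the separate, relaxed molecules of the two sides, left-hand side subtracted from right-hand side; two reaction energies within 1.0 kcal/mol of each other are too close to call; otherwise the more negative one is named as the lower; the four reaction energies are electronic energies, computed for the gas phase.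

At B3LYP/def2-SVP, -11.9 kcal/mol is computed as the reaction energy of the cyanomethyl member, -10.3 kcal/mol as that of the 4-(methylthio)phenyl member; the difference comes to 1.6 kcal/mol, and the lower value belongs to the cyanomethyl member.

The reaction energies at B3LYP-D3(BJ)/def2-SVP are -18.2 kcal/mol (the cyanomethyl member) and -16.8 kcal/mol (the 4-(methylthio)phenyl member); the difference comes to 1.4 kcal/mol, and the lower value belongs to the cyanomethyl member.

The difference, the 4-(methylthio)phenyl member's reaction energy less the cyanomethyl member's, is itself a reaction energy: that of a formal exchange, the 4-(methylthio)phenyl member's reaction run forwards and the cyanomethyl member's run backwards.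

The step from B3LYP/def2-SVP to B3LYP-D3(BJ)/def2-SVP changes the reaction energy of the cyanomethyl member by -6.3 kcal/mol and that of the 4-(methylthio)phenyl member by -6.5 kcal/mol: the difference goes from +1.6 kcal/mol to +1.4 kcal/mol, a change of 0.2 kcal/mol.

In this class, where 490 pairs of 505 reactions are counted, this change of level shifts a reaction energy by 7.2 kcal/mol and the difference within a pair by 0.7 kcal/mol, median sizes; in eight pairs out of ten the difference changes by at most 1.2 kcal/mol; ranking is possible at B3LYP/def2-SVP for 353 pairs: at B3LYP-D3(BJ)/def2-SVP the ranking comes out the same in 310, opposite in none, too close to call in 43; this pair was itself counted.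

On a further pair from this class, no correction is applied: the difference at B3LYP/def2-SVP is taken over at B3LYP-D3(BJ)/def2-SVP, and eight times out of ten that misses by 1.2 kcal/mol or less; the lower member stays the lower in 310 of 353 pairs that can be ranked; one reaction energy alone shifts by 7.2 kcal/mol in the median, at least double the 0.7 kcal/mol of a difference; whether either level is right in itself, these counts do not say.

Carried over unchanged, this pair's difference would be off by 0.2 kcal/mol, within the 1.2 kcal/mol allowed; at B3LYP/def2-SVP as at B3LYP-D3(BJ)/def2-SVP, the lower reaction energy belongs to the cyanomethyl member.

How often such an estimate holds was counted on some computed cases of the class; for further cases it may hold less often.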